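I read the drawn reaction: `CC(=O)/[CH:2]=[N+:9](/C)[O-:8].FC(F)(F)C[C:4]#[CH:5]>>CC(=O)[C@H:2]1[N:9](C)[O:8][CH:5]=[C:4]1CC(F)(F)F`. An acetyl group sits on C2. A methyl group sits on N9, and O8 hangs on N9 too. C5 is the alkyne end and bears a hydrogen. C4 bears a methylene, and that methylene bears the trifluoromethyl group. The methoxymethyl member puts `C#CCCOC` in place of this alkyne.

I settle what must happen. Two bonds form: C2-C4 and O8-C5. C2-N9 drops to a single bond, and C4-C5 drops to a double bond. The atoms C2, N9, O8, C5 and C4 make the five-membered ring of the drawn product.

Now the one change. It lies beyond the methylene on C4. It stands on no atom that gains a bond, but on a neighbour of one. That is all that separates the two members.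

The forecaster reasoned that the methylene would leave the group a mainly inductive influence. It expected the trifluoromethyl group to draw density out of the alkyne, and that should make the alkyne a poorer partner for the electron-poor acetyl nitrone. The methoxymethyl chain should leave the alkyne richer, and the main orbital interaction should be a little stronger. The forecaster expected the methoxymethyl member to have the lower barrier, and it guessed a figure for the gap.

Unless the sentence names something else, read every energy as electronic energy at ωB97M-V/def2-TZVP on geometries from B3LYP-D3(BJ)/def2-SVP in the gas phase and every barrier as measured from the separated molecules. The blind forecast that the methoxymethyl member would have the lower barrier does not hold: the barrier in electronic energy above the separated molecules at ωB97M-V/def2-TZVP//B3LYP-D3(BJ)/def2-SVP in the gas phase for the trifluoromethyl member, 10.2 kcal/mol, is lower than that for the methoxymethyl member, 13.3 kcal/mol. On the size of the separation, the blind forecast of 1.2 kcal/mol for the gap by which the methoxymethyl member would lie below the other, both barriers taken in electronic energy above the separated molecules at ωB97M-V/def2-TZVP//B3LYP-D3(BJ)/def2-SVP in the gas phase, came out 4.3 kcal/mol too large. I write the pair down plainly: the barrier in electronic energy above the separated molecules at ωB97M-V/def2-TZVP//B3LYP-D3(BJ)/def2-SVP in the gas phase of the methoxymethyl member lies 3.1 kcal/mol above that of the trifluoromethyl member.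

Now I open each transition state. By bond order is meant the Wiberg bond order in the IAO basis, at B3LYP-D3(BJ)/def2-SVP. The group stands beyond C4. I take C2-C4 as my next question, then O8-C5. The two members are about the same in the C2-C4 distance, the O8-C5 distance, the share of its change in bond order that C2-C4 has made and the share of its change in bond order that O8-C5 has made, all at the transition state.

I look inside each member in turn. O8-C5 and C2-C4 are about equally far along at the transition state of the trifluoromethyl member. At the transition state of the methoxymethyl member, O8-C5 and C2-C4 are about equally far along. I place both saddle points on the path: the transition state is early in both members.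

Then I go to the end of the step, with the ring closed. The reaction energy in electronic energy between the separate, relaxed molecules of the two sides at ωB97M-V/def2-TZVP//B3LYP-D3(BJ)/def2-SVP in the gas phase for the methoxymethyl member, -50.8 kcal/mol, is higher than that for the trifluoromethyl member, -51.9 kcal/mol.

I have one more pair to set down, from the method that made the geometries: the barrier in electronic energy above the separated molecules at B3LYP-D3(BJ)/def2-SVP in the gas phase for the methoxymethyl member, 8.8 kcal/mol, is higher than that for the trifluoromethyl member, 5.4 kcal/mol.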